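The bonds to be made and broken are read from the drawn step, `COC(=O)c1ccc([C@@:4]2(C)[CH:9]=[CH:6][O:5]2)cc1>>COC(=O)c1ccc(/[C:4](C)=[CH:9]\[CH:6]=[O:5])cc1`. On the left stands a four-membered ring of one oxygen and three carbons. O5-C4 breaks, and this opens the ring. No new pair of atoms is joined: every other change is a change of bond order between atoms that are already bonded. O5-C6 rises to a double bond, C9-C4 rises to a double bond, and C6-C9 drops to a single bond. C4 bears a methyl group and a benzene ring, and the ester group stands at the opposite position of that benzene ring. C6 ends as the carbon of an aldehyde.

The step drawn here, read from left to right, is a four-electron ring opening of a 2H-oxete.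

Three matters stay open at this point. How high is the saddle point between the ring and the ring-opened product? How far does the quoted height move when the level changes and the structures stay fixed? And where does the step lead in energy?

A barrier is a difference of two energies, and a quoted figure carries the terms of that difference with it. Throughout this discussion, unless something else is named, an energy here is an electronic energy at ωB97M-V/def2-TZVP on geometries from B3LYP-D3(BJ)/def2-SVP in the gas phase, and a barrier is counted from the reactant at its lowest located minimum. For the ring opening, the calculation arrives at a barrier of 26.6 kcal/mol in electronic energy above the reactant at its lowest located minimum at ωB97M-V/def2-TZVP//B3LYP-D3(BJ)/def2-SVP in the gas phase.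

That figure is one reading of one saddle point. What the next figures show is the height of that saddle point at several levels; which level is right lies outside what they show. Keeping the structures of the saddle point and of the minima on both sides as B3LYP-D3(BJ)/def2-SVP gave them, the barrier in electronic energy above the reactant at its lowest located minimum in the gas phase is 21.9 kcal/mol at B3LYP-D3(BJ)/def2-SVP, 30.9 kcal/mol at M06-2X/6-31G(d), 25.9 kcal/mol at ωB97X-D/6-311+G(d,p), 26.2 kcal/mol at ωB97X-D/def2-TZVP and 26.6 kcal/mol at ωB97M-V/def2-TZVP.

The reference for the shifts is the level that produced the geometries. Measured from that reference, in electronic energy in the gas phase, the change from B3LYP-D3(BJ)/def2-SVP to M06-2X/6-31G(d)//B3LYP-D3(BJ)/def2-SVP raises the barrier, counted from the reactant at its lowest located minimum, by 8.9 kcal/mol. A second comparison runs the same way: in electronic energy in the gas phase, the change from B3LYP-D3(BJ)/def2-SVP to ωB97X-D/6-311+G(d,p)//B3LYP-D3(BJ)/def2-SVP raises the barrier, counted from the reactant at its lowest located minimum, by 3.9 kcal/mol. The third comparison completes the set: in electronic energy in the gas phase, the change from B3LYP-D3(BJ)/def2-SVP to ωB97X-D/def2-TZVP//B3LYP-D3(BJ)/def2-SVP raises the barrier, counted from the reactant at its lowest located minimum, by 4.3 kcal/mol.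

The step ends at the ring-opened product, `COC(=O)c1ccc(/C(C)=C\C=O)cc1`. The step carries a -25.8 kcal/mol reaction energy in electronic energy between the minima at the two ends of the path at B3LYP-D3(BJ)/def2-SVP in the gas phase. The step shows a -20.5 kcal/mol reaction energy in electronic energy between the minima at the two ends of the path at ωB97M-V/def2-TZVP//B3LYP-D3(BJ)/def2-SVP in the gas phase.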